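A: Here is the step: `[RhH:1]<-1(<-[C-]#[O+])(<-[C-:3]#[O+])(<-[CH:6](=[CH2:5]1)CN(c1sc2c(ccc(F)c2)n1)S(=O)(c1cc(ccc1)N)=O)<-[P:2](C1CCCCC1)(C1CCCCC1)C1CCCCC1>>[Rh:1](<-[P:2](C1CCCCC1)(C1CCCCC1)C1CCCCC1)(<-[C-]#[O+])([C@@H:6](CN(c1sc2c(ccc(c2)F)n1)S(=O)(c1cccc(c1)N)=O)[CH3:5])<-[C-:3]#[O+]`. The neural network potential OrbMol v2 yielded the energies and coordinates. Walk the starting form from the fluorine end.

B: A fluorobenzothiazole opens the walk. Its ring carbon between sulfur and nitrogen holds a sulfonamide nitrogen. That nitrogen carries an aminophenylsulfonyl group and a methylene, and the methylene leads to C6, whose double bond to C5 sits side-on on Rh1.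

A: What else does the metal carry?

B: In the starting complex Rh1 bears tricyclohexylphosphine and two carbon monoxide ligands. H1 sits on Rh1 as well, and the phosphorus P2 bears cyclohexyl rings.

A: And the end form?

B: There C5 is a methyl group on C6, and C6 holds Rh1 through a single bond.

A: What kind of step is that?

B: The step is a hydride shift from rhodium to the end carbon of a bound alkene. By the drawing, C5-H1 forms, and Rh1-H1 and Rh1-C5 break.

A: How does the alkene face the hydrogen at the outset?

B: At the start the alkene lies across the line from Rh1 to H1, so its turn is part of the climb.

A: How far has the hydrogen travelled at the top?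

B: Rh1-H1 is 1.55 Å in the first minimum and 1.62 Å in the transition state. At the transition state C5-H1 is 1.56 Å, in the second minimum 1.09 Å.

A: Has C5 let go of the metal by then?

B: At the transition state Rh1-C5 is 2.28 Å. Rh1-C6 is 2.22 Å in the transition structure.

A: And the carbon-carbon link?

B: C6-C5 passes from 1.39 Å through 1.42 Å at the transition state to 1.53 Å.

A: Do the other ligands answer?

B: Rh1-P2 moves from 2.44 Å in the first minimum to 2.34 Å in the transition structure. Rh1-C3 is 1.89 Å at the saddle point, against 1.94 Å in the first minimum and 1.89 Å in the second minimum.

A: How far can we trust the energies?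

B: OrbMol v2 imitates ωB97M-V/def2-TZVPD; a small network trained at that level on similar steps corrected its electronic energies. Electronic energies contain no zero-point energy, while a hydrogen moves in this step.

A: Then read them out.

B: Gas-phase electronic energy is meant, measured from the starting form. The path crosses a saddle point 14.2 kcal/mol above the start. One starting conformer lies behind the barrier.

A: Were other ligand arrangements tried?

B: Forms with the ligands rearranged were not computed.

A: Where does the path finish?

B: The step ends 14.7 kcal/mol below its start. The tally closes with 28.9 kcal/mol for the reverse step.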